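In the ylide `CC/[CH:6]=[N+:2](/C)[CH2-:7]`, C6 carries an ethyl group, N2 a methyl group, and C7 is a bare methylene end. The alkyne `CO[C:4]#[CH:9]` has a methoxy group on C4 and a hydrogen on C9, while `CC(C)[C:4]#[CH:9]` has an isopropyl group on C4 and is otherwise the same. Drawn as a whole, the methoxy reaction is `CC/[CH:6]=[N+:2](/C)[CH2-:7].CO[C:4]#[CH:9]>>CC[C@H:6]1[N:2](C)[CH2:7][CH:9]=[C:4]1OC`. C6-C4 and C7-C9 form, and a ring of five atoms closes. The group that changes therefore sits on a reacting atom, C4, and the other end of that new bond is C6, which bears the ethyl group.

Which member should react with the lower barrier? From the structures one would expect the main interaction to run from the filled orbital of the ylide to the empty orbital of the alkyne. The forecaster reasoned that methoxy should raise that empty orbital more than an alkyl group and weaken this interaction. It also expected methoxy to need less room than isopropyl at C6-C4 and to polarize the triple bond toward a better acceptor at C4. The forecaster judged that these offsets would make up only part of the weakening. The forecaster concluded that the isopropyl member would have the lower barrier, and it guessed the size of the gap as well.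

Unless the sentence names something else, read every energy as electronic energy at ωB97M-V/def2-TZVP on geometries from B3LYP-D3(BJ)/def2-SVP in the gas phase and every barrier as measured from the separated molecules. The blind forecast that the isopropyl member would have the lower barrier does not hold: the barrier in electronic energy above the separated molecules at ωB97M-V/def2-TZVP//B3LYP-D3(BJ)/def2-SVP in the gas phase for the isopropyl member, 2.5 kcal/mol, is higher than that for the methoxy member, 1.2 kcal/mol. On the size of the gap, the blind forecast of 2.0 kcal/mol for the gap by which the isopropyl member would lie below the other, both barriers taken in electronic energy above the separated molecules at ωB97M-V/def2-TZVP//B3LYP-D3(BJ)/def2-SVP in the gas phase, came out 3.3 kcal/mol too large.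

How do the two barriers stand when set directly side by side? The barrier in electronic energy above the separated molecules at ωB97M-V/def2-TZVP//B3LYP-D3(BJ)/def2-SVP in the gas phase of the isopropyl member lies 1.3 kcal/mol above that of the methoxy member. The barrier in electronic energy above the separated molecules at B3LYP-D3(BJ)/def2-SVP in the gas phase for the methoxy member, -1.3 kcal/mol, and that for the isopropyl member, -0.5 kcal/mol, are about the same.

Now the two transition states. By bond order is meant the Wiberg bond order in the IAO basis, by charge the IAO charge, at B3LYP-D3(BJ)/def2-SVP. The transition state is early in both members. The bond to ask about is C6-C4, at the carbon that bears the changed group, and with it C7-C9. For the methoxy member, C6-C4 and C7-C9 are about equally far along at the transition state of the methoxy member. Turning to the isopropyl member, at the transition state of the isopropyl member, C7-C9 and C6-C4 are about equally far along. As a measure of how evenly the two forming bonds change, the synchronicity at the transition state of the isopropyl member, 0.97, is larger than that at the transition state of the methoxy member, 0.89. The two members are about the same in the mean share of their change in bond order that the two forming bonds have made, the charge on C6 and the charge on C7, all at the transition state.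

Where does the step end? Both members close to a ring, `CC[C@@H]1C(OC)=CCN1C` and `CC[C@@H]1C(C(C)C)=CCN1C`, and the reaction energy in electronic energy between the separate, relaxed molecules of the two sides at ωB97M-V/def2-TZVP//B3LYP-D3(BJ)/def2-SVP in the gas phase for the isopropyl member, -86.0 kcal/mol, is higher than that for the methoxy member, -97.5 kcal/mol.

What sits on the two alkyne carbons at the transition state? At C4, the carbon with the changed group, the charge on C4 at the transition state of the methoxy member, 0.11 e, is more positive than that at the transition state of the isopropyl member, -0.08 e. At its neighbour, the charge on C9 at the transition state of the isopropyl member, -0.28 e, is more positive than that at the transition state of the methoxy member, -0.38 e.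

Does the charge on C9 go along with the barrier here?

In this pair the lower barrier in electronic energy above the separated molecules at ωB97M-V/def2-TZVP//B3LYP-D3(BJ)/def2-SVP in the gas phase goes with the more negative charge on C9 at the transition state.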